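`C=C[C:8](C(=O)OC)=[N+:1]=[N-:3].FC(F)[C:4]#[CH:2]>>C=C[C@:8]1(C(=O)OC)[N:1]=[N:3][CH:2]=[C:4]1C(F)F`

`C=C[C:8](C(=O)OC)=[N+:1]=[N-:3].N#CC[C:4]#[CH:2]>>C=C[C@@:8]1(C(=O)OC)[N:1]=[N:3][CH:2]=[C:4]1CC#N`

The pair shown is made of two reactions of a single class: from left to right as drawn, a 1,3-dipolar cycloaddition of a diazo compound to an alkyne each time.

The same diazo ester stands on the left-hand side of the difluoromethyl member and of the cyanomethyl member: C8 carries an ester group and a vinyl group and is double-bonded to N1, and N1 is double-bonded to N3, with a formal plus charge on N1 and a formal minus charge on N3. Beside it stands a terminal alkyne, with C2 carrying the hydrogen and C4 carrying the group that differs. The right-hand side of each reaction is one molecule, built on a five-membered ring of C8, N1, N3, C2 and C4. Two bonds are new: C8-C4 and N3-C2. C8-N1 drops to a single bond. C4-C2 is a triple bond on the left and a double bond on the right. The formal charges on N1 and N3 are gone. The one group that changes is the substituent on C4: difluoromethyl in the difluoromethyl member, cyanomethyl in the cyanomethyl member. On each side it sits directly on C4, an atom whose bonds change: on the alkyne carbon at the left, and at the right on the ring carbon bonded to C8 and C2. In the difluoromethyl member the two fluorines stand one carbon away from C4; in the cyanomethyl member a methylene carbon lies between C4 and the cyano group.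

Reactants and products keep their gas-phase structures, and the solvent model is applied to these in a single-point calculation; right-hand side less left-hand side, taken between the separate, relaxed molecules of the two sides: that is either member's reaction energy; lower means more negative or less positive, and a lower member is named only where the two differ by more than 1.0 kcal/mol; the reaction energies compared are electronic ones, from the single level B3LYP-D3(BJ)/def2-SVP.

The difluoromethyl member has a reaction energy of -43.5 kcal/mol in the gas phase, the cyanomethyl member one of -42.1 kcal/mol: a difference of 1.4 kcal/mol, and the difluoromethyl member lies lower.

In a conductor-like polarizable continuum model of acetonitrile the difluoromethyl member shows a reaction energy of -42.8 kcal/mol, the cyanomethyl member one of -42.3 kcal/mol: too close to call, the difference being 0.5 kcal/mol.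

The cyanomethyl member's reaction energy less the difluoromethyl member's equals the energy of an exchange on paper, in which the cyanomethyl member's reaction runs forwards and the difluoromethyl member's backwards.

From the gas phase to the conductor-like model of acetonitrile, +0.7 kcal/mol is the shift of the difluoromethyl member's reaction energy and -0.2 kcal/mol that of the cyanomethyl member's; the difference reads +1.4 kcal/mol in the gas phase and +0.5 kcal/mol in the conductor-like model of acetonitrile and so changes by 0.9 kcal/mol.

For 329 pairs from 315 reactions of the class, 0.6 kcal/mol is the median size of a difference's change, 1.0 kcal/mol that of a reaction energy's shift; in eight pairs out of ten the change is 1.6 kcal/mol or less; for the 261 pairs that can be ranked in the gas phase, the ranking in the conductor-like model of acetonitrile is the same in 227, reversed in none and too close to call in 34; this pair was itself counted.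

Looking ahead to the next pair of this class, no correction is applied: the difference in the gas phase is taken over in the conductor-like model of acetonitrile, and eight times out of ten that misses by 1.6 kcal/mol or less; in 227 of the 261 ranked pairs the lower member stays the same; single reaction energies are shifted more, but less than twice as much: 1.0 kcal/mol against 0.6 kcal/mol in the median; the counts compare one setting with the other and give no verdict on the continuum model.

This pair: a change of 0.9 kcal/mol in the difference, within the 1.6 kcal/mol that covers eight pairs in ten; and a ranking is possible in the gas phase (the difluoromethyl member lower) but not in the conductor-like model of acetonitrile.

How often such an estimate holds was counted on some computed cases of the class; for further cases it may hold less often.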